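A forecaster working from structures alone saw the atoms, the bonds that change, the level and the medium, and saw no number of the calculation. The step in view is `C[C:2]([O:6][C@H:7](c1ccc(Cl)cc1)[CH:3]=[CH2:1])=[CH2:9]>>C[C:2](=[O:6])[CH2:9][CH2:1]/[CH:3]=[CH:7]\c1ccc(Cl)cc1`. In the reactant, O6 links C2 to C7. C2 bears a methyl group and is doubly bonded to the methylene end C9. C7 bears the chlorophenyl ring and C3, and C3 is doubly bonded to the methylene end C1. The atoms C1, C3, C7, O6, C2 and C9 are joined in that order as an open chain, so C1 and C9 are its two ends. On the way to the product, C9-C1 forms and O6-C7 breaks. C2-O6 rises to a double bond and C7-C3 rises to a double bond, whereas C9-C2 and C3-C1 each drop to a single bond. As drawn, from left to right, this step is a Claisen-type [3,3]-sigmatropic rearrangement of an allyl vinyl or allyl aryl ether, sulfide or amine.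

The forecaster reasoned that the chlorophenyl ring on C7 should stabilize positive or radical character at the carbon losing its bond to oxygen. The transition state should then be somewhat dissociative, with O6-C7 stretched further than C9-C1 is compressed. It reasoned that the methyl group on C2 should help the developing carbonyl and should favor early scission of O6-C7. The forecaster argued that the geometry drawn for the new double bond would put the aryl group pseudoaxial in a chair, at some cost to the barrier. The forecaster thought that aryl stabilization of the loosening bond should still keep the barrier below typical unsubstituted values. It expected both bonds to have come a comparable way, with O6-C7 somewhat further on, and it concluded that the transition state would be central. The forecaster guessed a figure for the barrier and a length for each of the two bonds.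

The computed path gives the geometry of the saddle point directly. The reacting atoms there form a ring of six atoms in the chair shape. The breaking bond starts from O6-C7 at 1.44 Å at the reactant end of the path. Next comes O6-C7 at 1.94 Å at the transition state. On this bond, the forecast of 2.05 Å for O6-C7 turned out 0.11 Å too long, which counts as a hit. Across the forming bond, the optimised structure has C9-C1 at 2.45 Å. The forecast of 2.30 Å for C9-C1 turned out 0.15 Å too short, which counts as a hit.

Distances alone leave open how far each bond has changed, and bond orders take up that question. Here, charges are IAO charges and bond orders are Wiberg bond orders in the IAO basis, at B3LYP-D3(BJ)/def2-SVP. The saddle structure carries a C9-C1 bond order of 0.26 at the transition state and an O6-C7 bond order of 0.42. Elsewhere in the ring there are a C2-O6 bond order of 1.34 and a C7-C3 bond order of 1.30. Next to these stand a C9-C2 bond order of 1.52 and a C3-C1 bond order of 1.61. For the charges on the two atoms of the breaking bond, the path pairs -0.37 e on O6 at the reactant end of the path with -0.45 e on O6 at the transition state. It likewise pairs 0.08 e on C7 at the reactant end of the path with 0.01 e on C7 at the transition state.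

The two bonds can now be set side by side. O6-C7 has made 55% of its change in bond order, and C9-C1 has made 27% of its change in bond order. By this measure, O6-C7 is further ahead than the forecaster's guess of comparable progress suggested. On average the two forming and breaking bonds stand at 41% of their change in bond order, with a synchronicity of 0.66 at the transition state. At the transition state, C9-C1 is less advanced than O6-C7. Along the path O6-C7 changes before C9-C1, and the path runs in one stage. For the place of the saddle point along the path, the blind forecast that the transition state would be central holds: the transition state is central.

That leaves the energies. For these, unless something else is named, barriers are counted from the reactant at its lowest located minimum and given in free energy (harmonic, 1 atm), in the gas phase, at ωB97M-V/def2-TZVP//B3LYP-D3(BJ)/def2-SVP. The whole step comes with a reaction energy of -20.0 kcal/mol at ωB97M-V/def2-TZVP//B3LYP-D3(BJ)/def2-SVP in the gas phase, in free energy (harmonic, 1 atm), between the reactant and the product, each at its lowest located minimum. The medium enters through two continuum models. At B3LYP-D3(BJ)/def2-SVP, in electronic energy, the SMD (solvation model based on density) continuum model of toluene in place of the gas phase moves the barrier, counted from the reactant at its lowest located minimum, by 0.7 kcal/mol: the two values count as about the same. At B3LYP-D3(BJ)/def2-SVP, in electronic energy, the SMD (solvation model based on density) continuum model of acetonitrile in place of the gas phase moves the barrier, counted from the reactant at its lowest located minimum, by 0.5 kcal/mol: the two values count as about the same. The climb itself comes next, across the functionals. Keeping the structures of the saddle point and of the minima on both sides as B3LYP-D3(BJ)/def2-SVP gave them, the barrier in free energy (harmonic, 1 atm) above the reactant at its lowest located minimum in the gas phase is 25.5 kcal/mol at B3LYP-D3(BJ)/def2-SVP, 31.8 kcal/mol at M06-2X/6-311+G(d,p), 30.7 kcal/mol at ωB97X-D/6-311+G(d,p), 32.8 kcal/mol at ωB97X-D/def2-SVP and 32.4 kcal/mol at ωB97M-V/def2-TZVP. The blind forecast of 27.0 kcal/mol for the barrier in free energy (harmonic, 1 atm) above the reactant at its lowest located minimum at ωB97M-V/def2-TZVP//B3LYP-D3(BJ)/def2-SVP in the gas phase turned out 5.4 kcal/mol too low.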